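Read `C=[C:2]([O:6]C)/[C:3](O)=[CH:5]\C>>C=[C:2]=[C:3](O)[CH:5](C)[O:6]C` and name the bonds to be made and broken: C5-O6 and C2-O6. In this step a carbon-oxygen bond forms, a carbon-oxygen bond breaks, a carbon-carbon single bond becomes a double bond and a carbon-carbon double bond becomes a single bond; the steps of its class, steps that start from one molecule, taken from two public data sets and computed anew, all share this pattern of bonds between the same elements. Membership goes by the changing bonds and by which of them share an atom, not by what else the molecule bears; the largest member has 10 non-hydrogen atoms.

What is the reactant? It is a neutral open chain of five carbons with two carbon-carbon double bonds, a diene. A methylene end is double-bonded to C2, C2 is singly bonded to C3, and C3 is double-bonded to C5, which carries the methyl group that ends the chain. What sits on the reacting atoms? C2 bears a methoxy group, and O6 is the oxygen of that group, bonded to C2 and to its own methyl carbon. C3 bears a hydroxyl group. C5 bears one hydrogen. Where does the methoxy group go? It passes from C2 to C5, across C3: C2-O6 breaks and C5-O6 forms. And the carbon skeleton? C3-C5 drops to a single bond, and C3-C2 rises to a double bond. At the saddle point the reacting atoms C2, C3, C5 and O6 form a ring of four atoms. What is new in the product? It is an allene: C2 now has two double bonds, one to the methylene end and one to C3, and bears no oxygen. C5 is a saturated carbon with four different groups on it, the new one being the methoxy group.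

One level throughout, B3LYP-D3(BJ)/def2-SVP, geometries and harmonic frequencies included; 298.15 K, an ideal gas at 1 atm; in this class one molecule passes through the saddle point; each barrier is taken from the minimum at the reactant end of the path. From electronic to Gibbs free energy a barrier adds three changes: zero-point energy, thermal enthalpy, and entropy times minus the temperature. This step's barrier goes from 85.0 kcal/mol in electronic energy to 81.4 kcal/mol in free energy: by -3.6 kcal/mol. -0.3 kcal/mol is the entropy term by itself: translation and nearly all rotation of the single molecule carry through to the saddle point unchanged. The class is counted over 284 steps: their median correction is -2.2 kcal/mol, and four in five of them fall between -3.3 kcal/mol and -0.7 kcal/mol; the step told here lies under that range. With 2.2 kcal/mol taken off, the electronic barrier met the barrier in free energy within 1.5 kcal/mol in at least four of five counted steps; the same serves for a further step of the class. Tried on this step: 85.0 kcal/mol with 2.2 kcal/mol taken off comes to 82.8 kcal/mol; the calculation gives 81.4 kcal/mol: 1.4 kcal/mol off, inside the margin; the margin is the greater distance from the median to an end of the range, so a step past the end nearer the median may still fall inside it.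

How often such an estimate holds was counted on some computed cases of the class; for further cases it may hold less often.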